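`COC(OC)[C:8]1=[C:5](Cl)[CH2:4][S:3](=O)(=O)[CH2:9]1`

The reactant is a five-membered ring of four carbons and one sulfur. S3 carries two oxygens and is bonded to the methylene carbons C4 and C9. C5, the neighbour of C4, bears the chlorine. C8, the neighbour of C9, bears a carbon with two methoxy groups. C5 and C8 share the double bond of the ring.

The step as drawn is `COC(OC)[C:8]1=[C:5](Cl)[CH2:4][S:3](=O)(=O)[CH2:9]1>>COC(OC)[C:8]([C:5](Cl)=[CH2:4])=[CH2:9].O=[S:3]=O`. The step drawn here, read from left to right, is a cheletropic loss of sulfur dioxide from a 3-sulfolene to a diene.

Two bonds break, C4-S3 and C9-S3. C4-C5 rises to a double bond, C8-C9 rises to a double bond, and C5-C8 drops to a single bond. What remains of the ring is the open chain `[CH2:4]=[C:5](Cl)[C:8](=[CH2:9])C(OC)OC`, with the chlorine still on C5 and the methoxy-bearing carbon still on C8, and the sulfur leaves as `O=S=O`.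

How high is the saddle point between these two ends? Does that number stay put when the kind of energy changes? And does it depend on where the count begins?

Barriers are counted from the reactant at its lowest located minimum; unless something else is named they are given in electronic energy, in the gas phase, at ωB97M-V/def2-TZVP//B3LYP-D3(BJ)/def2-SVP. On that footing the step faces a barrier in electronic energy above the reactant at its lowest located minimum at ωB97M-V/def2-TZVP//B3LYP-D3(BJ)/def2-SVP in the gas phase that comes to 35.4 kcal/mol.

What happens once the vibrations enter? The next rung of the ladder is a barrier in electronic energy with zero-point energy above the reactant at its lowest located minimum at ωB97M-V/def2-TZVP//B3LYP-D3(BJ)/def2-SVP in the gas phase that comes to 33.2 kcal/mol. For the enthalpy the calculation has a barrier in enthalpy above the reactant at its lowest located minimum at ωB97M-V/def2-TZVP//B3LYP-D3(BJ)/def2-SVP in the gas phase that comes to 33.6 kcal/mol. The free energy comes next, as a barrier in free energy (harmonic, 1 atm) above the reactant at its lowest located minimum at ωB97M-V/def2-TZVP//B3LYP-D3(BJ)/def2-SVP in the gas phase that comes to 32.3 kcal/mol.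

How are the soft vibrations treated? The treatment of low modes after Grimme gives each vibration an entropy between that of a harmonic oscillator and that of a free rotor, the closer to the rotor the softer the vibration, while zero-point energy and enthalpy stay harmonic. With this treatment the saddle point stands at a barrier in free energy (low modes after Grimme, 1 atm) above the reactant at its lowest located minimum at ωB97M-V/def2-TZVP//B3LYP-D3(BJ)/def2-SVP in the gas phase that comes to 32.6 kcal/mol.

What does the standard state do? Under the other standard state the harmonic treatment gives a barrier in free energy (harmonic, 1 M) above the reactant at its lowest located minimum at ωB97M-V/def2-TZVP//B3LYP-D3(BJ)/def2-SVP in the gas phase that comes to 32.3 kcal/mol. The low modes after Grimme give a barrier in free energy (low modes after Grimme, 1 M) above the reactant at its lowest located minimum at ωB97M-V/def2-TZVP//B3LYP-D3(BJ)/def2-SVP in the gas phase that comes to 32.6 kcal/mol.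

From where is the barrier counted? Every number so far began at the reactant at its lowest located minimum. The path has a minimum of its own at its reactant end, and from that point the step faces a barrier in electronic energy above the minimum at the reactant end of the path at ωB97M-V/def2-TZVP//B3LYP-D3(BJ)/def2-SVP in the gas phase that comes to 34.7 kcal/mol.

Where does the step lead?

The step has a 2.4 kcal/mol reaction energy in electronic energy between the minima at the two ends of the path at B3LYP-D3(BJ)/def2-SVP in the gas phase.

The step also has a 14.8 kcal/mol reaction energy in electronic energy between the minima at the two ends of the path at ωB97M-V/def2-TZVP//B3LYP-D3(BJ)/def2-SVP in the gas phase.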